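`CC(C)O/[C:1](=[C:9](\C)[N-:5][N+:2]#[C:6]C)[CH3:10]`

We have a short chain of atoms on the board, so let us go along it and see what each one carries. C6 carries a methyl group and has a triple bond to N2, and N2 bears the formal positive charge. N5, joined to N2, bears the formal negative charge. C9 comes next, with a methyl group of its own and a double bond to C1. C1 carries the isopropoxy group through its oxygen and also the methyl carbon C10, and on C10 sits H10, the hydrogen we are going to watch. Here is the whole reaction as drawn: `CC(C)O/[C:1](=[C:9](\C)[N-:5][N+:2]#[C:6]C)[CH3:10]>>CC(C)O[C:1](/[C:9](C)=[N:5]\[N:2]=[CH:6]\C)=[CH2:10]`.

The step drawn here, read from left to right, is a [1,6] shift of hydrogen from a methyl group, cis to the dipole on the far carbon of the vinyl group, to the nitrile carbon of an N-vinyl nitrile imine, giving an azine. This shift is one of two rival steps of this nitrile imine, and this calculation does not show it to beat the other, ring closure to a 4H-pyrazole.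

The drawing itself tells us which bonds must change. H10-C10 breaks and H10-C6 forms. From C10 to C6 the chain runs through C1, C9, N5 and N2. In the drawn product C10-C1 rises to a double bond, C1-C9 drops to a single bond, C9-N5 rises to a double bond, and N2-C6 is a double bond where the reactant has a triple one. The isopropoxy group and the methyl groups on C9 and C6 keep their places as drawn.

What remains open cannot be read off the drawing, and for that we turn to the calculation. Throughout we work in the setting, unless another is named: electronic energy, B3LYP-D3(BJ)/def2-SVP, the gas phase, with a barrier measured from the minimum at the reactant end of the path. The bonds to H10 come with bond orders, and the bond orders are of Wiberg's kind, in the IAO basis.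

We look at H10, C6 and C10: once 4% of the stretch of the path in which the bonds change lies behind, the electronic energy at B3LYP-D3(BJ)/def2-SVP in the gas phase has come to 7.6 kcal/mol above the minimum at the reactant end of the path; H10-C6 measures 2.01 Å (bond order 0.05), H10-C10 measures 1.11 Å (0.89).

Where on this path does the transition state for the passage of H10 lie? The transition state lies at 52% of the stretch of the path in which the bonds change.

And how high is the barrier for carrying H10 from C10 to C6? The calculation gives a barrier of 16.9 kcal/mol at B3LYP-D3(BJ)/def2-SVP in the gas phase, in electronic energy, above the minimum at the reactant end of the path, and right beside it stands a barrier of 20.3 kcal/mol at ωB97M-V/def2-TZVP//B3LYP-D3(BJ)/def2-SVP in the gas phase, in electronic energy, above the minimum at the reactant end of the path.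

How far have the bond changes around H10 come at the transition state? Judged by how far the bond changes have come at the transition state, 45% on average (under 40% early, over 60% late), the transition state is central; the per cent of the stretch says where it lies on the way, which is another measure. Along the path the bonds change in one stage.

We look again at H10, C6 and C10: once 50% of the stretch of the path in which the bonds change lies behind, the electronic energy at B3LYP-D3(BJ)/def2-SVP in the gas phase has come to 16.8 kcal/mol above the minimum at the reactant end of the path; H10-C6 measures 1.46 Å (bond order 0.35), H10-C10 measures 1.29 Å (0.57). The path goes on beyond the point at 50% of that stretch: the energy there is still 41.9 kcal/mol above the minimum at the product end of the path. The step comes out with a reaction energy of -25.1 kcal/mol at B3LYP-D3(BJ)/def2-SVP in the gas phase, in electronic energy, between the minima at the two ends of the path.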